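Bonds to make in `CCOC(=O)[C:7]#[N+:8][O-:1].C[C:5]1=[CH:4]C1>>CCOC(=O)[C:7]1=[N:8][O:1][C@@H:4]2C[C@:5]12C`: C7-C5 and O1-C4. As drawn, from left to right, this step is a 1,3-dipolar cycloaddition of a nitrile oxide to an alkene. As drawn, no bond goes away completely: C7-N8 drops to a double bond and C5-C4 drops to a single bond.

Now the two molecules. The nitrile oxide is `CCOC(=O)[C:7]#[N+:8][O-:1]`. Its reacting chain runs C7, N8, O1. C7 is triple-bonded to N8, N8 carries the formal plus charge, and O1, singly bonded to N8, carries the formal minus charge. C7 has one substituent, an ethyl ester group, attached through the carbonyl carbon. That group takes part in none of the bond changes as drawn.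

The alkene is `C[C:5]1=[CH:4]C1`, a cyclopropene with three ring atoms: C5, C4 and one methylene carbon. C5 and C4 are joined by the ring's double bond, C5 bears a methyl group, C4 bears one hydrogen, and the methylene carbon links the two across the ring. The two alkene carbons are therefore different, and the drawn pairing is specific: C7 goes to C5, the carbon with the methyl group, and O1 goes to C4, the carbon with the hydrogen.

The product `CCOC(=O)[C:7]1=[N:8][O:1][C@@H:4]2C[C@:5]12C` has a new five-membered ring made of C7, N8, O1, C4 and C5, and it has no formal charges. The three-membered ring is still there, fused to the new ring along C5-C4. C7 now bears the ester group, C5 the methyl group and C7 as a new neighbour, and C4 its hydrogen and O1. C4 and C5 are drawn as defined stereocentres.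

On geometries from B3LYP-D3(BJ)/def2-SVP throughout: electronic energies in the gas phase, with barriers from the separated molecules. +4.5 kcal/mol: by so much this step's barrier moves from B3LYP-D3(BJ)/def2-SVP, 6.6 kcal/mol, to ωB97M-V/def2-TZVP, 11.1 kcal/mol. That move has a median of +4.9 kcal/mol in its class (1,453 steps computed alike) and runs from +3.8 kcal/mol to +5.7 kcal/mol in eight of ten: this step lies inside that span. In eight of ten or more of these steps the class's median, added to the barrier at B3LYP-D3(BJ)/def2-SVP, gave the barrier at ωB97M-V/def2-TZVP to within 1.1 kcal/mol: on a next step of the class computed alike allow for that much. For this step too the sum came within the allowance: 11.5 kcal/mol, 0.4 kcal/mol from its barrier at ωB97M-V/def2-TZVP.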